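`CS[C:9](=[S:5])[O:4][CH2:2][CH2:1]c1cccc(Cl)c1>>CS[C:9]([SH:5])=[O:4].Clc1cccc([CH:1]=[CH2:2])c1`

`CS[C:9](=[S:5])[O:4][CH2:2][CH2:1]CC#N>>CS[C:9]([SH:5])=[O:4].N#CC[CH:1]=[CH2:2]`

The two reactions drawn here belong to one class: read from left to right, each is a Chugaev elimination.

The single change between the two structures is the group on C1: a 3-chlorophenyl ring in the 3-chlorophenyl member, a cyanomethyl group in the cyanomethyl member. Each reactant is a methyl xanthate. Its C9 carries a methylthio group, the doubly bonded sulfur S5 and the singly bonded oxygen O4; O4 is joined to the methylene carbon C2, which is bonded to C1. In both members H1 passes from C1 to S5: the H1-S5 bond forms, the H1-C1 bond breaks, and the C2-O4 bond breaks. In the same step C1-C2 rises to a double bond, O4-C9 rises to a double bond, and C9-S5 drops to a single bond. The atoms H1, C1, C2, O4, C9 and S5 form the ring of six atoms of the transition state. The changed group stands directly on C1, an atom that gives up H1 and keeps the group. In the 3-chlorophenyl member a ring carbon is bonded to C1, with chlorine meta to that carbon. In the cyanomethyl member a methylene carbon is bonded to C1 and bears the cyano group. The products of both members are a methyl dithiocarbonate, with O4 as carbonyl oxygen on C9 and the former H1 on S5, and a terminal alkene with the changed group on C1.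

For either member a barrier is the height above the reactant at its lowest located minimum; a gap is called only where it is larger than 1.0 kcal/mol; every barrier below is an electronic energy at B3LYP-D3(BJ)/def2-SVP; both media use one set of geometries, optimised in the gas phase. The barriers in the gas phase are 38.6 kcal/mol for the 3-chlorophenyl member and 41.0 kcal/mol for the cyanomethyl member: the two lie 2.4 kcal/mol apart, and the 3-chlorophenyl member has the lower barrier. For the 3-chlorophenyl member the barrier in a conductor-like polarizable continuum model of toluene is 38.2 kcal/mol, for the cyanomethyl member it is 40.4 kcal/mol: the 3-chlorophenyl member has the lower barrier, by 2.2 kcal/mol. Between the gas phase and the conductor-like model of toluene the two barriers move by -0.4 kcal/mol (the 3-chlorophenyl member) and -0.6 kcal/mol (the cyanomethyl member); the gap between the two, counted as the cyanomethyl member's barrier less the 3-chlorophenyl member's, changes from +2.4 kcal/mol to +2.2 kcal/mol, by 0.2 kcal/mol. Across 117 counted pairs of 137 reactions in this class, barriers move by 0.8 kcal/mol in the median, gaps by 0.3 kcal/mol, each taken without its sign; in eight of ten pairs the gap moves by 0.7 kcal/mol at most; among the 85 pairs with a called gap in the gas phase the order is the same in the conductor-like model of toluene for 78, the other way round for none and too close to call for 7; the count takes in this pair too. If a further pair of this class is in question, the gap in the conductor-like model of toluene is usually found within 0.7 kcal/mol of the gap in the gas phase; a single barrier is another matter: its median move, 0.8 kcal/mol, is at least twice the gap's, 0.3 kcal/mol; these numbers leave aside how near the continuum model comes to the truth. This pair's own move of the gap, 0.2 kcal/mol, lies within the 0.7 kcal/mol that covers eight cases of ten; the pair's order holds: the 3-chlorophenyl member has the lower barrier in the gas phase and in the conductor-like model of toluene.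

How often such an estimate holds was counted on some computed cases of the class; for further cases it may hold less often.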